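In `CC(C)CC[CH:6]=[O+:2][BH3-:4]>>CC(C)CC[CH2:6][O:2][BH2:4]`, you have one bond to make, H4-C6, and one to break, B4-H4. The step drawn here, read from left to right, is a hydride shift from boron to carbon in the Lewis adduct of a borane and a carbonyl compound. What is the reactant? It is one molecule, an aldehyde bound through its oxygen to a borane: C6 carries one hydrogen and an isopentyl chain and is double-bonded to O2, and O2 is bonded to B4, which carries three hydrogens, H4 among them. Where do the formal charges stand? O2 bears a formal positive charge and B4 a formal negative one. What do you get on the right? H4 passes from B4 to C6, and C6-O2 drops to a single bond. C6 is now a methylene carbon bearing the chain, O2 is a neutral oxygen between C6 and B4, and B4 has two hydrogens and no formal charge: the product is an alkoxyborane. All barriers rest on electronic energies from B3LYP-D3(BJ)/def2-SVP; barriers are heights above the reactant at its lowest located minimum; the structures are the gas-phase ones throughout, and a solvent model is laid on them in single-point calculations. This step has a barrier of 19.0 kcal/mol in a conductor-like polarizable continuum model of acetonitrile and one of 19.4 kcal/mol in the SMD (solvation model based on density) continuum model of acetonitrile; that makes a shift of +0.4 kcal/mol. Taking the 257 counted steps of the class together, the median of the shifts is +0.6 kcal/mol, and +0.3 kcal/mol to +0.8 kcal/mol is the span of eight in ten; this step belongs to those counted and lies within that span. With a further step of the class in view, the barrier in the SMD model of acetonitrile is estimated as the one in the conductor-like model of acetonitrile plus 0.6 kcal/mol, plus or minus 0.3 kcal/mol (so far does the span reach from its median); the margin speaks of the shift alone and leaves open whether either model is right. On the present step 19.0 kcal/mol plus 0.6 kcal/mol comes out at 19.6 kcal/mol, while the SMD model of acetonitrile gives 19.4 kcal/mol; the gap, 0.2 kcal/mol, lies inside the margin; the barrier in the conductor-like model of acetonitrile, left as it is, lies 0.4 kcal/mol from the value computed in the SMD model of acetonitrile.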